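Let us start with what the forecaster could see: the structures, the bonds that change, the level and the medium. It could see no number from the calculation. On the board we draw the same thing: `C[S@@+:5]([CH2-:2])[CH2:8][CH2:4]c1cccc(C#N)c1>>C[S:5][CH3:2].N#Cc1cccc([CH:4]=[CH2:8])c1`. The step drawn here, read from left to right, is an alpha',beta elimination of a free sulfonium ylide over five centres, the ylide carbon taking the beta hydrogen, giving an alkene and a sulfide.

Reading the left side, S5 carries a formal positive charge and three carbons: a methyl group, C2 with its formal negative charge, and C8. C8 is joined to C4, and C4 bears H4 and an aryl ring with a cyano group meta to the chain. On the right, H4-C2 has formed, H4-C4 and C8-S5 are broken, and C4-C8 rises to a double bond. The atoms C2, S5, C8, C4 and H4 make up a ring of five atoms at the transition state.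

The forecaster reasoned that C2 would act as an internal base toward H4. It reasoned that the meta cyano group would make H4 more acidic and a partial negative charge at C4 easier to bear. The forecaster judged that the sulfonium centre should be a good leaving group. It expected a high-energy ylide going to a neutral sulfide and a conjugated alkene to be strongly downhill. The forecaster argued that this pull should keep the transition state from being late. The forecaster reasoned that the ring geometry and the proton transfer would keep the barrier from vanishing. The forecaster pictured H4 between C4 and C2, with H4-C4 and C8-S5 both stretched. The forecaster concluded that the transition state would be central.

Now we go to the calculation. Unless something else is named, barriers are counted from the reactant at its lowest located minimum and given in free energy (harmonic, 1 M), in the gas phase, at M06-2X/def2-TZVP//B3LYP-D3(BJ)/def2-SVP. For this step the calculation finds a barrier that comes to 13.8 kcal/mol in free energy (harmonic, 1 M) above the reactant at its lowest located minimum at M06-2X/def2-TZVP//B3LYP-D3(BJ)/def2-SVP in the gas phase. The blind forecast of 24.0 kcal/mol for the barrier in free energy (harmonic, 1 M) above the reactant at its lowest located minimum at M06-2X/def2-TZVP//B3LYP-D3(BJ)/def2-SVP in the gas phase lies 10.2 kcal/mol over the calculated value. Across the whole reaction stands a -40.3 kcal/mol reaction energy in free energy (harmonic, 1 M) between the separate, relaxed molecules of the two sides at M06-2X/def2-TZVP//B3LYP-D3(BJ)/def2-SVP in the gas phase.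

Now the geometry, beginning with the carbon that gives up its hydrogen. Here we read H4-C4 at 1.11 Å at the reactant end of the path and H4-C4 at 1.25 Å at the transition state. The forecast of 1.35 Å for H4-C4 is 0.10 Å longer than the calculated value and counts as a hit. On the sulfur side the optimised structures have C8-S5 at 1.96 Å at the reactant end of the path and C8-S5 at 2.21 Å at the transition state. The forecast of 2.20 Å for C8-S5 is 0.01 Å shorter than the calculated value and counts as a hit. At the receiving carbon we see H4-C2 at 1.65 Å and H4-C2 at 1.10 Å at the product end of the path. H4-C4 at the transition state, 1.25 Å, is shorter than H4-C2, 1.65 Å.

We want a measure of bonding now: by bond order is meant the Wiberg bond order in the IAO basis, by charge the IAO charge, at B3LYP-D3(BJ)/def2-SVP. On the board we write H4-C2 with a bond order of 0.31 at the transition state, H4-C4 with a bond order of 0.62 and C8-S5 with a bond order of 0.52. Beside these stand C4-C8 with a bond order of 1.20 and C2-S5 with a bond order of 1.23.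

What shape does the path have? The path runs in one stage, and along the path H4-C4 and H4-C2 change together. How far has each bond come? H4-C2 stands at 29% of its change in bond order at the transition state, H4-C4 stands at 30% of its change in bond order and C8-S5 stands at 26% of its change in bond order. On average the three forming and breaking bonds stand at 28% of their change in bond order, with a synchronicity of 0.96 at the transition state. At the transition state, H4-C2, H4-C4 and C8-S5 are about equally far along. The blind forecast that the transition state would be central does not hold: the transition state is early.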